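Let us put both reactions on the board and read them before anything else. We have two ketenes, `O=C=CF` and `CC=C=O`, and each meets the same aldehyde, `O=CCF`. The labelled reaction of the fluoro member is `O=[C:7]=[CH:2]F.FC[CH:3]=[O:8]>>O=[C:7]1[C@H:2](F)[C@H:3](CF)[O:8]1`, and that of the methyl member is `C[CH:2]=[C:7]=O.FC[CH:3]=[O:8]>>C[C@H:2]1[C:7](=O)[O:8][C@H:3]1CF`. In both, the terminal carbon of the ketene is C2 and its central carbon is C7, while the aldehyde brings C3 and O8. C3 carries a fluoromethyl group, common to the pair. What we change is the group on C2: a fluorine in the fluoro member, a methyl group in the methyl member. That group sits directly on a reacting atom. Two bonds form, C2-C3 and C7-O8. The products, `O=C1O[C@@H](CF)[C@H]1F` and `C[C@H]1C(=O)O[C@H]1CF`, are lactones with a four-membered ring.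

What might a chemist expect from these drawings alone? The forecaster reasoned that the aldehyde oxygen would push a lone pair into C7 and that negative charge would gather on C2. A fluorine on C2 should pull density from the ketene and should leave C7 a better acceptor, and it should also stabilise that charge. A methyl group on C2 would do the opposite on both counts. The forecaster expected the fluoro member to have the lower barrier and guessed a figure for the separation.

For the energies, the level is ωB97M-V/def2-TZVP//B3LYP-D3(BJ)/def2-SVP in the gas phase and the energies are given in electronic energy, unless something else is named; a barrier is counted from the separated molecules. The blind forecast that the fluoro member would have the lower barrier holds: the barrier in electronic energy above the separated molecules at ωB97M-V/def2-TZVP//B3LYP-D3(BJ)/def2-SVP in the gas phase for the fluoro member, 12.6 kcal/mol, is lower than that for the methyl member, 22.2 kcal/mol. Between the two members, the barrier in electronic energy above the separated molecules at ωB97M-V/def2-TZVP//B3LYP-D3(BJ)/def2-SVP in the gas phase of the methyl member lies 9.6 kcal/mol above that of the fluoro member. On the size of that separation, the blind forecast of 4.0 kcal/mol for the gap by which the fluoro member would lie below the other, both barriers taken in electronic energy above the separated molecules at ωB97M-V/def2-TZVP//B3LYP-D3(BJ)/def2-SVP in the gas phase, came out 5.6 kcal/mol too small.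

Now we go to the two transition states and take the new bonds one at a time. The bond orders are of Wiberg's kind, in the IAO basis, at B3LYP-D3(BJ)/def2-SVP. The group we changed sits on C2. The bond to ask about next is C2-C3. The share of its change in bond order that C2-C3 has made at the transition state of the methyl member, 34%, is larger than that at the transition state of the fluoro member, 26%. Then we turn to C7-O8 and to how evenly the two new bonds move: the two members are about the same in the share of its change in bond order that C7-O8 has made and the synchronicity, all at the transition state.

Let us now stay inside each member and set its two new bonds side by side. C7-O8 and C2-C3 are about equally far along at the transition state of the fluoro member, and at the transition state of the methyl member, C2-C3 and C7-O8 are about equally far along. For the pair of bonds as one figure, on average the two forming bonds stand at 28% of their change in bond order at the transition state of the fluoro member, and on average the two forming bonds stand at 33% of their change in bond order at the transition state of the methyl member. Where do these saddle points stand on the path? The transition state is early in both members.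

At the end of the path stand the two lactones. The reaction energy in electronic energy between the separate, relaxed molecules of the two sides at ωB97M-V/def2-TZVP//B3LYP-D3(BJ)/def2-SVP in the gas phase for the methyl member, -35.4 kcal/mol, is higher than that for the fluoro member, -45.2 kcal/mol. Finally, we go back to the barriers once more: the barrier in electronic energy above the separated molecules at B3LYP-D3(BJ)/def2-SVP in the gas phase for the fluoro member, 8.7 kcal/mol, is lower than that for the methyl member, 18.7 kcal/mol.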